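`O=[C:1]1NC(O)[CH:4]=[C:7]1[OH:9]`

Notes to self, reading the drawing: C1 holds the amide carbonyl oxygen and the ring nitrogen, and its neighbour C7 holds the hydroxyl oxygen O9, in `O=[C:1]1NC(O)[CH:4]=[C:7]1[OH:9]>>[H]/[O+:9]=[C-:7]\[CH:4]1C(O)N[C:1]1=O`. A class here gathers steps in which the same bonds change; in this step a carbon-carbon bond forms, a carbon-carbon bond breaks, a carbon-oxygen single bond becomes a double bond and a carbon-carbon double bond becomes a single bond; its fellow members are steps that start from one molecule, from a public data set, recomputed here. Of a structure only the changing bonds, and which of them have an atom in common, decide on membership; 10 non-hydrogen atoms is the largest member's size.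

The reactant is one neutral molecule, a five-membered ring made of C1, the nitrogen, a carbon bearing the other hydroxyl group, C4 and C7. C7 has its double bond to C4 and a single bond to O9, and O9 bears one hydrogen. C4 bears one hydrogen and is bonded to the hydroxyl-bearing ring carbon. C1 and C4 are not bonded as drawn; they are both neighbours of C7. C1-C7 breaks and C1-C4 forms, which moves C1 from C7 onto C4. In the same step C7-C4 drops to a single bond and C7-O9 rises to a double bond. At the saddle point three of the four labelled atoms form a ring, with the fourth outside it. New in the product is a four-membered ring of C1, C4, the nitrogen and the hydroxyl-bearing carbon. C4 now bears C7 as a substituent outside that ring, and C7 has only C4 and O9 as neighbours and a formal negative charge, while O9 has a formal positive charge.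

The geometries come from B3LYP-D3(BJ)/def2-SVP; the barriers, electronic energies in the gas phase, count from the minimum at the reactant end of the path. The barrier of this step: 78.0 kcal/mol at M06-2X/def2-TZVP; 76.6 kcal/mol at ωB97M-V/def2-TZVP; the move, -1.4 kcal/mol. The 73 steps of its class computed alike show -1.0 kcal/mol in the median for that change, eight of ten between -1.7 kcal/mol and 0.0 kcal/mol: this step lies inside that span. Add the class's median to a barrier at M06-2X/def2-TZVP: in eight of ten or more of these steps the sum lay within 1.0 kcal/mol of the barrier at ωB97M-V/def2-TZVP; on a next step of the class allow for as much. If nothing is added, this step's barrier at M06-2X/def2-TZVP is 1.4 kcal/mol off the one at ωB97M-V/def2-TZVP; adding the median gives 77.0 kcal/mol and leaves 0.4 kcal/mol: within the allowance. This step is itself among the 73 steps counted.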